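Bonds to make and break in `FC(F)(F)[C:8]([CH:1]=[CH2:7])=[N+:4]=[N-:9]>>FC(F)(F)[C:8]1=[CH:1][CH2:7][N:9]=[N:4]1`: C7-N9 forms, and no bond breaks. The step drawn here, read from left to right, is a 1,5-electrocyclisation of a vinyldiazo compound to a 3H-pyrazole. The reactant is a diazo compound: C8 carries the trifluoromethyl group, the diazo nitrogens N4 and N9, and the vinyl group through C1. As drawn, N4 bears a formal plus charge and N9, the terminal nitrogen, a formal minus charge. C7 is the methylene end of the vinyl group, and C1 bears one hydrogen. C7-C1 drops to a single bond, and C1-C8 rises to a double bond. The product has no formal charges as drawn and holds a five-membered ring of C8, C1, C7, N9 and N4. In that ring, N9 and N4 are doubly bonded, and N4 is singly bonded to C8. The level is B3LYP-D3(BJ)/def2-SVP throughout, and the kind of energy is electronic; every barrier is taken from the reactant at its lowest located minimum; a solvent model enters by single points alone, on the geometries optimised in the gas phase. The barrier of this step is 25.5 kcal/mol in a conductor-like polarizable continuum model of acetonitrile, 24.8 kcal/mol in the SMD (solvation model based on density) continuum model of acetonitrile; that makes a shift of -0.7 kcal/mol. In the class as counted, 97 steps, the shifts centre on a median of -0.6 kcal/mol, with eight of ten inside -0.7 kcal/mol to -0.3 kcal/mol; this step belongs to those counted and lies at the lower edge of that span. For a further step that belongs to this class, to get the barrier in the SMD model of acetonitrile, take 0.6 kcal/mol off the one in the conductor-like model of acetonitrile, the margin being 0.3 kcal/mol (so far does the span reach from its median); the margin speaks of the shift alone and leaves open whether either model is right. For the step at hand, 25.5 kcal/mol less 0.6 kcal/mol gives 24.9 kcal/mol; in the SMD model of acetonitrile the calculation finds 24.8 kcal/mol; the gap, 0.1 kcal/mol, lies inside the margin; without the 0.6 kcal/mol of the rule the gap is 0.7 kcal/mol.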